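Faced with `C1CCC[NH+:9]1[C@@]([O-:8])(OCC(F)(F)F)c1c(-c2ccc(Cn3c(nc(Cl)c3CO)CCCC)cc2)cco1.c1c[nH:10][c:7](cc1)=[O:6]>>c1(n(c(CCCC)nc1Cl)Cc1ccc(-c2c(occ2)[C@@](OCC(F)(F)F)([OH:8])[N:9]2CCCC2)cc1)CO.c1c[c:7]([OH:6])[n:10]cc1`, the forecaster thought of one carbon bearing both the oxyanion O8 and the protonated nitrogen N9.

The drawing shows a proton relay via 2-pyridone that turns a zwitterionic tetrahedral adduct into the neutral form.

Which atoms change partners? In the drawn reactants H9 is bonded to N9 and H10 to N10. In the drawn products the former H10 is bonded to O8 and the former H9 to O6. So two bonds form, O8-H10 and H9-O6, and two break, N9-H9 and N10-H10, while O6-C7 turns into a single bond. The carbon that carries O8 and N9 also carries the oxygen of the trifluoroethoxy group and a five-membered ring holding one oxygen. N9 is a member of a saturated five-membered ring. In the pyridone, C7 is bonded to both O6 and N10. The substrate has a formal minus charge on O8 and a formal plus charge on N9, and the drawn products have neither.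

How high should the barrier be? The forecaster reasoned that charge separation across a single carbon was very unfavourable in the gas phase. Removing it should make the step strongly downhill. The penalty for forming the other tautomer of the pyridone should be minor beside that gain. The forecaster expected the reactants to be held together by two short contacts, with H10 pulled toward O8. Only a small motion of the protons should then be needed. The forecaster expected an early transition state. Zero-point and thermal effects should erode the barrier.

Where should the two protons stand at the saddle point? The forecaster expected one transfer that was concerted but asynchronous. It judged the oxyanion to be the driving site. H10 should lie largely on O8. H9 should be less far over, but stretched from N9 toward O6. The forecaster reasoned that the developing pyridone anion would strongly demand a proton.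

Now the calculation, and the barrier. Both geometries and energies were produced by a neural network potential, OrbMol v2. The measure is gas-phase free energy (low modes after Grimme, 1 atm and 298 K), from the starting minimum; in that minimum the molecules lie together as a single complex. The step comes out with a 2.6 kcal/mol barrier. The blind guess of 2.0 kcal/mol for the barrier turned out 0.6 kcal/mol too low. Beside it stands a -1.1 kcal/mol reaction energy from the first minimum to the last, with the products together as one complex. At this level, and measured between these two complexes, the step is less downhill than the forecaster expected. Only one starting conformer and arrangement of the partners was followed.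

Where does H10 stand? Around this proton the optimised structures show an N10-H10 length of 1.05 Å at the reactant end of the path and N10-H10 measuring 1.36 Å in the transition state. On O8 the calculation finds O8-H10 of length 1.00 Å at the path's end and O8-H10 measuring 1.14 Å in the transition state. The guess of 1.12 Å for O8-H10 proved 0.02 Å too short. The Wiberg bond orders were taken from GFN2-xTB. At the saddle point H10 carries a bond order of 0.35 for N10-H10 in the transition state and a bond order of 0.51 for O8-H10.

And H9? The saddle point gives this proton a bond order of 0.59 for N9-H9 and a bond order of 0.30 for H9-O6. The carbon-oxygen bond of the pyridone has a bond order of 1.35 for O6-C7. On O6 the computation gives H9-O6 of length 1.00 Å at the product end of the path and H9-O6 measuring 1.35 Å at the saddle point. O8-H10 at the saddle, 1.14 Å, is shorter than H9-O6, 1.35 Å. The bond to N9 has an N9-H9 separation of 1.05 Å at the path's start and N9-H9 measuring 1.16 Å in the transition structure. The guess of 1.18 Å for N9-H9 ended up 0.02 Å too long. The potential approximates ωB97M-V in def2-TZVPD. To agree with DFT on steps of this kind, the energy of the saddle point was lowered by three tenths of a kcal/mol.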